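`C[C:3](C)([CH3:8])[C@@H:9](C)[O:7]O`

Study note, a swap of two groups between neighbouring carbons. C3 carries three methyl groups, one of them C8, and is joined to C9. C9 carries a hydrogen, a further methyl group and the hydroperoxy group, bound through O7. The reaction as drawn: `C[C:3](C)([CH3:8])[C@@H:9](C)[O:7]O>>C[C:3](C)([O:7]O)[CH:9](C)[CH3:8]`. C8 moves from C3 to C9 and O7 moves from C9 to C3, so C3-C8 and C9-O7 break while C9-C8 and C3-O7 form. At the transition state the reacting atoms form a ring of four atoms.

From the structures one would expect a swap through a single transition state with both groups bridging the same edge. The forecaster reasoned that the lone pairs on O7 would make it the natural bridging partner. It thought the methyl carbon C8 would lag for want of a lone pair. The forecaster expected C3-O7 to change before C9-O7, and it expected C8 to slide across to C9 only after that. That would give a path in two stages through its one transition state. The forecaster pictured the oxygen largely transferred and the methyl group half transferred at the saddle, and that would make the transition state central. The forecaster reasoned that the step would break two strong bonds with scant compensation. That should make the barrier very high.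

Now the path itself. The level is B3LYP-D3(BJ)/def2-SVP in the gas phase and the energies are given in electronic energy, unless something else is named; a barrier is counted from the minimum at the reactant end of the path. The bond orders are of Wiberg's kind, in the IAO basis.

Where does the transition state lie? The transition state comes at 47% of the stretch of the path in which the bonds change. The blind forecast that the transition state would be central holds: judged by how far the bond changes have come at the transition state, 49% on average (under 40% early, over 60% late), the transition state is central; the per cent of the stretch says where it lies on the way, which is another measure.

How high is the top? The calculation gives a barrier of 92.7 kcal/mol in electronic energy above the minimum at the reactant end of the path at ωB97M-V/def2-TZVP//B3LYP-D3(BJ)/def2-SVP in the gas phase. The path's own figure is a barrier of 90.2 kcal/mol in electronic energy above the minimum at the reactant end of the path at B3LYP-D3(BJ)/def2-SVP in the gas phase. The blind forecast of 58.0 kcal/mol for the barrier in electronic energy above the minimum at the reactant end of the path at B3LYP-D3(BJ)/def2-SVP in the gas phase lies 32.2 kcal/mol under the calculated value.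

Next point, with an eye on C9-C8 and C3-O7: 51% into the stretch of the path in which the bonds change, the electronic energy at B3LYP-D3(BJ)/def2-SVP in the gas phase stands at 89.5 kcal/mol above the minimum at the reactant end of the path; C9-C8 is 2.03 Å long (bond order 0.49), C3-O7 is 2.25 Å long (0.23), C3-C8 is 2.14 Å long (0.30), C9-O7 is 2.22 Å long (0.16). Even here, just past the saddle, the oxygen has come less far towards C3 than the forecaster pictured.

Do the bonds change together or one after the other? The blind forecast that C3-O7 would change before C9-O7 along the path does not hold: along the path C3-O7 lags behind C9-O7. Placed on the stretch, C9-O7 reaches half of its change at 31% of the stretch of the path in which the bonds change, and C3-O7 reaches half of its change at 67% of that stretch. For the two carbon bonds, C3-C8 reaches half of its change at 42% of that stretch, and C9-C8 reaches half of its change at 52% of that stretch. Both come before C3-O7, so the forecast that C8 would slide across only after the oxygen does not hold. And for the overall shape of the path, the blind forecast that the path would run in two stages does not hold: the path runs in one stage.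

Same two bonds, C9-C8 and C3-O7, one point on: 100% into the stretch of the path in which the bonds change, the electronic energy at B3LYP-D3(BJ)/def2-SVP in the gas phase stands at 26.3 kcal/mol above the minimum at the reactant end of the path; C9-C8 is 1.56 Å long (bond order 0.99), C3-O7 is 1.79 Å long (0.75), C3-C8 is 2.43 Å long (0.01), C9-O7 is 2.47 Å long (0.01).

At 100% of that stretch the path is not yet at its end: the energy there lies 26.4 kcal/mol above the minimum at the product end of the path. Between the two minima the calculation has a reaction energy of -0.1 kcal/mol in electronic energy between the minima at the two ends of the path at B3LYP-D3(BJ)/def2-SVP in the gas phase.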